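`CC(C)O/[C:3](=[CH:6]/[C:7](C)=[O:5])[CH3:9]`

Note to self, bonds first: H9-O5 has to be made and H9-C9 has to be broken, in `CC(C)O/[C:3](=[CH:6]/[C:7](C)=[O:5])[CH3:9]>>CC(C)O[C:3](/[CH:6]=[C:7](/C)[OH:5])=[CH2:9]`. As drawn, from left to right, this step is a [1,5] sigmatropic shift of hydrogen from a methyl group, cis to the carbonyl group, to the oxygen of an enone or enal, giving a dienol.

Left side: the enone is a methyl ketone. The carbonyl carbon C7 bears O5, a methyl group and C6, and C6 has one hydrogen and a double bond to C3. C3 carries an isopropoxy group, attached through its oxygen, and the methyl carbon C9, whose three hydrogens include H9. Right side: the dienol. H9 passes from C9 to O5, which leaves C9 as a methylene end with two hydrogens and makes O5 a hydroxyl oxygen on C7. The chain C9, C3, C6, C7, O5 carries the rest of the change: C9-C3 rises to a double bond, C3-C6 drops to a single bond, C6-C7 rises to a double bond, and C7-O5 drops to a single bond. As drawn in the dienol, O5 stands cis to C3 across the C6-C7 double bond, and the methyl group on C7 stands trans to C3.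

A reaction energy is the difference between the reactant and the product, each at its lowest located minimum; the two levels differ in how the energy is computed, not in the structures: the geometries are those of B3LYP-D3(BJ)/def2-SVP; all energies are electronic energies in the gas phase. This step's reaction energy reads 8.1 kcal/mol at M06-2X/def2-TZVP and 10.0 kcal/mol at ωB97M-V/def2-TZVP: the reaction energy shifts by +1.9 kcal/mol. Within the class, over 153 counted steps, the median shift is +1.8 kcal/mol and eight of ten fall between +1.5 kcal/mol and +2.0 kcal/mol; this step, one of those counted, lies inside that span. Given a further step of the class, the estimate of the reaction energy at ωB97M-V/def2-TZVP is the value at M06-2X/def2-TZVP plus 1.8 kcal/mol, with a margin of 0.3 kcal/mol, as far as that span reaches from the median; that margin is on the change of level alone. This step by the rule: 8.1 kcal/mol plus 1.8 kcal/mol comes to 9.9 kcal/mol; the calculation at ωB97M-V/def2-TZVP has 10.0 kcal/mol; the difference, 0.1 kcal/mol, is inside the margin.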